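Which bonds change in the step `Br[C:3]#[N+:5][O-:1].[CH2:6]=[O:8]>>Br[C:3]1=[N:5][O:1][CH2:6][O:8]1`, how far have they come at the saddle point, and how high is the barrier?

A bromine atom sits on C3, and C3 is joined by a triple bond to N5. N5 carries a formal positive charge and is bonded to O1, which carries a formal negative charge. C6 is a methylene end with a double bond to O8. Partner A is `[O-:1][N+:5]#[C:3]Br`, which bears O1, C3 and N5, and partner B is `[CH2:6]=[O:8]`, which bears C6 and O8. The step drawn here, read from left to right, is a 1,3-dipolar cycloaddition of a nitrile oxide to a carbonyl group.

The two bonds that must form are C3-O8 and O1-C6. Each joins an atom of partner A to an atom of partner B. O8-C6 drops to a single bond, and C3-N5 is drawn as a double bond in the product. That product, `Br[C:3]1=[N:5][O:1][CH2:6][O:8]1`, is a ring of five atoms with the bromine atom on C3.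

What does the saddle point look like? The optimised structure has 2.00 Å for C3-O8 and 2.09 Å for O1-C6 at the transition state. The charges are IAO charges and the bond orders are of Wiberg's kind, in the IAO basis, at B3LYP-D3(BJ)/def2-SVP. How far have the new bonds come there? The bond order of C3-O8 at the transition state, 0.28, and that of O1-C6, 0.32, are about the same, and the two forming bonds have made 29% of their change in bond order on average at the transition state. Among the existing bonds, the saddle point has C3-N5 with a bond order of 2.10, O8-C6 with a bond order of 1.61 and O1-N5 with a bond order of 1.33. Where does this structure lie between the two ends? The saddle point is early. Does the path stop at an intermediate on the way? In the calculation, the path has a single stage.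

Which partner gives electrons as the new bonds take shape? At this point, partner A has given up 0.08 e of charge at the transition state, and partner B has taken up 0.08 e of charge at the transition state.

What does it cost to bend each partner into its shape at the saddle point? For the energies, the level is ωB97M-V/def2-TZVP//B3LYP-D3(BJ)/def2-SVP in the gas phase and the energies are given in electronic energy, unless something else is named; a barrier is counted from the complex of the two partners. For the bending, the electronic distortion energy of partner B at B3LYP-D3(BJ)/def2-SVP in the gas phase, 4.0 kcal/mol, is smaller than that of partner A, 20.9 kcal/mol. The balance against the attraction between the bent partners is this: the 20.9 kcal/mol of electronic energy to distort partner A, the 4.0 kcal/mol of electronic energy to distort partner B and the electronic interaction energy of -16.9 kcal/mol between them add up to the barrier of 8.0 kcal/mol in electronic energy above the separated molecules at B3LYP-D3(BJ)/def2-SVP in the gas phase.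

How high is the climb from the complex? The calculation gives a barrier of 13.9 kcal/mol in electronic energy above the complex of the two partners at ωB97M-V/def2-TZVP//B3LYP-D3(BJ)/def2-SVP in the gas phase. Where does the step end? The computed path closes with a -43.0 kcal/mol reaction energy in electronic energy between the minima at the two ends of the path at ωB97M-V/def2-TZVP//B3LYP-D3(BJ)/def2-SVP in the gas phase.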